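Follow the step `[CH2:4]=[N+:2]=[N-:8].COC(=O)c1ccc([C:5]#[CH:7])cc1>>COC(=O)c1ccc([C:5]2=[CH:7][N:8]=[N:2][CH2:4]2)cc1` along its path, from the two partners to the ring, and say how high its barrier is and where its transition state lies.

The ring in which the bonds change has five atoms: C4, N2, N8, C7 and C5. Three of them come from `[CH2:4]=[N+:2]=[N-:8]`, where C4, N2 and N8 stand in a chain, with a formal positive charge on N2 and a formal negative charge on N8. C4 carries two hydrogens, and N8 is the terminal atom of the chain. The other two come from `[CH:7]#[C:5]c1ccc(C(=O)OC)cc1`, where C5 and C7 are the atoms of the triple bond. C5 carries the benzene ring, with the ester group in the para position, and C7 carries one hydrogen.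

Two bonds form, C4-C5 and N8-C7, and these close the ring of `COC(=O)c1ccc([C:5]2=[CH:7][N:8]=[N:2][CH2:4]2)cc1`. C4-N2 drops to a single bond. C5-C7 is drawn triple on the left and double on the right, and N2-N8 is drawn double on both sides. The ester group is drawn alike on both sides. The step drawn here, read from left to right, is a 1,3-dipolar cycloaddition of a diazo compound to an alkyne.

The drawing leaves open how high the barrier is and where the transition state lies. For the numbers, the level is B3LYP-D3(BJ)/def2-SVP in the gas phase, the energies are given in electronic energy and a barrier is counted from the complex of the two partners, unless something else is named. The charges are IAO charges and the bond orders are of Wiberg's kind, in the IAO basis.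

The atoms to watch on the climb are C4 and C5, and N8 and C7: 26% into the stretch of the path in which the bonds change, the electronic energy at B3LYP-D3(BJ)/def2-SVP in the gas phase stands at 17.4 kcal/mol above the complex of the two partners; C4-C5 is 2.34 Å long (bond order 0.22), N8-C7 is 2.33 Å long (0.22). How high is the barrier? The calculation finds a barrier of 18.0 kcal/mol above the complex of the two partners, in electronic energy at B3LYP-D3(BJ)/def2-SVP in the gas phase. Beside it stands a barrier of 19.8 kcal/mol above the complex of the two partners, in electronic energy at ωB97M-V/def2-TZVP//B3LYP-D3(BJ)/def2-SVP in the gas phase. Where does the transition state lie? 32% of the stretch of the path in which the bonds change lies before the transition state. How far have the bond changes come there? Judged by how far the bond changes have come at the transition state, 27% on average (under 40% early, over 60% late), the transition state is early; the per cent of the stretch says where it lies on the way, which is another measure. Along the path the bonds change in one stage.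

The pairs C4 with C5 and N8 with C7 are the ones to read again on the descent: 74% into the stretch of the path in which the bonds change, the electronic energy at B3LYP-D3(BJ)/def2-SVP in the gas phase stands at 15.3 kcal/mol below the complex of the two partners; C4-C5 is 1.70 Å long (bond order 0.88), N8-C7 is 1.86 Å long (0.80). At 74% of that stretch the path is not yet at its end: the energy there lies 35.9 kcal/mol above the minimum at the product end of the path. The calculation gives the step a -51.2 kcal/mol reaction energy between the minima at the two ends of the path, in electronic energy at B3LYP-D3(BJ)/def2-SVP in the gas phase.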